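How close can you get to the barrier and the transition-state bonds of this step from the structures alone?

Begin with what the forecaster could see: the structures and the bonds that change. It could see no number of the calculation. The step as drawn is `Fc1ccc(cc1)[C@:8]1([O:4][C:2](=[O:1])C)[CH2:7]C(c2ccc(cc2)F)=NN1C(=O)c1ccc(cc1)Cl>>[O:4]=[C:2]([OH:1])C.O=C(n1[c:8]([cH:7]c(-c2ccc(F)cc2)n1)-c1ccc(cc1)F)c1ccc(cc1)Cl`. The reaction is a loss of acetic acid from an acetate.

The reactant has a five-membered ring with two adjacent nitrogens. C8 carries the acetate through O4, along with a fluorophenyl group and a ring nitrogen that bears the chlorobenzoyl group. C7 sits next to C8 and carries H7. O1 is the carbonyl oxygen of the acetate. Two bonds break, O4-C8 and C7-H7, and one forms, O1-H7. In the acetic acid of the products, C2-O1 drops to a single bond and C2-O4 turns into a double bond.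

The forecaster reasoned that O1 would take H7 from C7 as O4-C8 broke. The forecaster thought that the fluorophenyl ring and the nitrogen lone pair would stabilise positive charge on C8. It expected the acyl group on that nitrogen to keep the help of the lone pair moderate. The forecaster argued that the neighbouring carbon-nitrogen double bond would activate the C7 hydrogens. It expected the aromatic ring of the product to be partly felt at the transition state as a driving force. A developing ion pair should find no stabilisation in the gas phase, and the five-membered ring should restrict the geometry somewhat. The forecaster weighed these points to reach its barrier. It reasoned that C7-H7 would be acidic and that the acetate oxygen would be a fairly strong base in the gas phase. The proton should therefore sit near the middle of its transfer, with C7-H7 clearly stretched and O1-H7 slightly longer than C7-H7.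

Now to the calculation. OrbMol v2 (a neural network potential) supplied energies and structures. The potential mimics ωB97M-V with def2-TZVPD. Electronic energies were corrected by a small network taught on similar steps at the potential's target DFT level. The zero is the minimum at the start of the path, in gas-phase electronic energy.

For this step the calculation shows a 27.6 kcal/mol barrier. The blind guess of 30.0 kcal/mol for the barrier ended up 2.4 kcal/mol too high. The step as drawn has a reaction energy of -12.2 kcal/mol between the two end minima, where the products remain together as one complex. The barrier is that of a single starting conformer.

Turn to the bonds. GFN2-xTB provided the Wiberg bond orders.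

Take the carbon-oxygen bond at C8. The optimised structures have O4-C8 at 1.43 Å at the path's reactant end and O4-C8 measuring 2.31 Å in the transition structure. Alongside stands a bond order of 0.18 for O4-C8. The acetate carbon C2 shows a bond order of 1.54 for C2-O1 and a bond order of 1.41 for C2-O4. In the ring, the saddle point has a bond order of 1.06 for C8-C7.

Now look at H7 from its carbon side. The computed structures give C7-H7 of length 1.09 Å at the reactant end of the path and C7-H7 measuring 1.12 Å at the transition state. The forecast of 1.30 Å for C7-H7 was 0.18 Å too long. The same bond carries a bond order of 0.82 for C7-H7.

On the oxygen side of H7, the saddle point has a bond order of 0.07 for O1-H7. This bond appears with O1-H7 at 0.98 Å at the product end and O1-H7 measuring 1.79 Å at the saddle. The guess of 1.35 Å for O1-H7 lay 0.44 Å too short. Zero-point energy is not part of the electronic energies, and a hydrogen moves in this step.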